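Next to the reacting atoms in this drawing, `COC(=O)c1ccc([C@@H](C)[CH:1]=[O+:2][BH3-:6])cc1>>COC(=O)c1ccc([C@@H](C)[CH2:1][O:2][BH2:6])cc1`, stands a saturated carbon that carries a hydrogen, a methyl group and a benzene ring. That carbon is bonded directly to C1, the carbon of the former aldehyde group, which bears one hydrogen of its own and is doubly bonded to O2. The benzene ring has a methyl ester group at the position opposite this side chain, with the ester's carbonyl carbon sitting directly on the ring. The starting molecule is the adduct of borane with this aldehyde: the aldehyde oxygen O2 holds the boron B6. As drawn, O2 bears a formal positive charge, and B6 bears a formal negative charge and three hydrogens, H6 among them. The step carries H6 from boron to carbon: the bond H6-C1 forms and the bond B6-H6 breaks. In the same step, C1-O2 drops to a single bond. In the product, O2 and B6 are neutral, B6 bears two hydrogens, and C1 bears two hydrogens, the former H6 one of them.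

A card (a summary in numbers, counted over reactions of one class) of this reaction's class rests on 31 reactions that we have computed ourselves; each is, as drawn, a hydride shift from boron to carbon in the Lewis adduct of a borane and a carbonyl compound; these reactions all start from the adduct of an aldehyde whose formyl group stands on an aromatic ring, a propanal or 2-methylpropanal with an aromatic ring at position 2, or a ketone with an aromatic ring and a saturated carbon on its carbonyl carbon, and borane or dimethylborane, and have their barrier counted from that adduct, not from the free reactants; they have 13 to 18 non-hydrogen atoms in all. The setting: electronic energy, ωB97M-V/def2-TZVP//B3LYP-D3(BJ)/def2-SVP, the gas phase; a barrier is measured from the minimum at the reactant end of the path. 13.2 kcal/mol is the card's median barrier, and 10.1 kcal/mol to 13.5 kcal/mol holds eight of ten of its barriers. With each member left out in turn, the median of the others misses its barrier by 1.3 kcal/mol on the mean and comes within two kcal/mol for 71% of them. The card's estimate for this reaction, made without it, comes to 13.1 kcal/mol. 13.5 kcal/mol is the barrier from this reaction's own calculation. This barrier lies at the upper edge of the span in which eight of ten of the card's barriers lie, within 0.1 kcal/mol of that end. The estimate came out 0.4 kcal/mol too low, a miss smaller than the card's mean error of 1.3 kcal/mol. At the saddle point, in eight of ten of the card's reactions H6-C1 measures between 1.93 Å and 2.16 Å; the card's estimate is 2.06 Å, the calculated length 2.10 Å; in eight of ten of the card's reactions B6-H6 measures between 1.24 Å and 1.26 Å; the card's estimate is 1.24 Å, the calculated length 1.24 Å.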